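`C[C:2](=[S:5])[O:3][c:8]1ccccc1Oc1ccccc1>>C[C:2]([S:5][c:8]1ccccc1Oc1ccccc1)=[O:3]`

`CCC(=O)c1cccc[c:8]1[O:3][C:2](C)=[S:5]>>CCC(=O)c1cccc[c:8]1[S:5][C:2](C)=[O:3]`

The two reactions shown share their class: either one, taken from left to right as drawn, is a 1,3 shift of an aryl group from oxygen to sulfur in O-aryl thiono compounds.

The single change between the two structures is one ring substituent: the phenoxy member carries a phenoxy group where the propanoyl member carries a propanoyl group. On the left-hand side of each reaction stands a benzene ring whose carbon C8 is bonded to O3; O3 is bonded in turn to C2, and C2 bears a methyl group and a double bond to S5. On the right-hand side, C8 is bonded to S5, S5 to C2, and C2 to O3 by a double bond. The right-hand side has the C8-S5 bond, which the left-hand side lacks, and the C8-O3 bond is gone. C2-S5 drops to a single bond, and O3-C2 rises to a double bond. In the phenoxy member, the changed group is attached through its oxygen atom to the ring carbon next to C8, and that oxygen also carries a second benzene ring. In the propanoyl member, the group is attached at the same ring position through its carbonyl carbon, which bears a double bond to oxygen and an ethyl group. On both sides of both reactions the group therefore sits next to C8, two bonds from O3 on the left-hand side and two bonds from S5 on the right-hand side.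

Reactants and products keep their gas-phase structures, and the solvent model is applied to these in a single-point calculation; one definition serves both members: right-hand side less left-hand side, taken between the reactant and the product, each at its lowest located minimum; only the medium changes; the reaction energies stay electronic and at B3LYP-D3(BJ)/def2-SVP; two reaction energies within 1.0 kcal/mol of each other are too close to call; otherwise the more negative one is named as the lower. The phenoxy member has a reaction energy of -11.9 kcal/mol in the gas phase, the propanoyl member one of -9.5 kcal/mol, so that the phenoxy member lies 2.4 kcal/mol lower. The phenoxy member's reaction energy in a conductor-like polarizable continuum model of toluene amounts to -12.2 kcal/mol, the propanoyl member's to -9.9 kcal/mol: the phenoxy member is lower in reaction energy by 2.3 kcal/mol. On paper, the propanoyl member's reaction forwards and the phenoxy member's backwards add up to an exchange, whose energy is the propanoyl member's reaction energy less the phenoxy member's. The phenoxy member's reaction energy shifts by -0.3 kcal/mol between the gas phase and the conductor-like model of toluene; the propanoyl member's shifts by -0.4 kcal/mol; the difference was +2.4 kcal/mol and becomes +2.3 kcal/mol: a change of 0.1 kcal/mol. In this class, where 160 pairs of 145 reactions are counted, this change of medium shifts a reaction energy by 0.3 kcal/mol and the difference within a pair by 0.1 kcal/mol, median sizes; in eight pairs out of ten the difference changes by at most 0.3 kcal/mol; a lower member can be named in the gas phase in 60 pairs: in the conductor-like model of toluene the same member is lower in 53, the other in none, and the call is too close in 7; this pair was itself counted for the class. For a pair of the class that was not counted, no correction is applied: the difference in the gas phase is taken over in the conductor-like model of toluene, and eight times out of ten that misses by 0.3 kcal/mol or less; the lower member stays the lower in 53 of 60 pairs that can be ranked; single reaction energies are shifted at least twice as much, 0.3 kcal/mol against 0.1 kcal/mol in the median; the 0.3 kcal/mol reflects how the differences scatter, not how accurate the continuum model is. This pair's own difference changes by 0.1 kcal/mol between the two settings, within the rule's 0.3 kcal/mol; the phenoxy member stays the lower member, in the gas phase and in the conductor-like model of toluene.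

How often such an estimate holds was counted on some computed cases of the class; for further cases it may hold less often.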